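At the reactant end of the path, before any bond has started to change, the step is drawn as `CC(C)(C)C[C@:7]1([O:3]C)[N:2]=[N:8]1>>CC(C)(C)C[C:7][O:3]C.[N:2]#[N:8]`. The step drawn here, read from left to right, is a loss of dinitrogen from a diazirine to a carbene. The reactant `CC(C)(C)C[C@:7]1([O:3]C)[N:2]=[N:8]1` is a neutral molecule with no formal charges. It contains a three-membered ring made of one carbon and two nitrogens. The ring carbon is C7, and the ring nitrogens are N2 and N8. Single bonds join C7 to each nitrogen, as C7-N2 and C7-N8, and N2-N8 is drawn as a double bond. Neither nitrogen carries a further group: each is bonded to C7 and to the other nitrogen, and to nothing else. Outside the ring, C7 carries two groups. One is a methoxy group, bonded through O3, and that oxygen has a methyl group as its second neighbour. The other is a methylene group, whose next carbon is a quaternary carbon bearing three methyl groups, a tert-butyl group. C7 therefore has four neighbours, namely O3, N2, N8 and the methylene carbon, and it bears no hydrogen.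

Two bonds break in this step: C7-N2 and C7-N8. No bond is drawn as newly formed. Both breaking bonds end at C7, so the ring opens at its carbon, and the two nitrogens leave as a unit, still bonded to each other. That unit is the product `[N:2]#[N:8]`, dinitrogen. N2-N8 rises to a triple bond. The other product is the carbene `CC(C)(C)C[C:7][O:3]C`. In it, C7 has two neighbours, O3 and the methylene carbon, and it carries the same methoxy group and the same methylene group with its tert-butyl group as in the reactant. The O3-C7 bond is drawn as a single bond on both sides of the arrow. Read across the arrow, C7 goes from four neighbours to two, and each nitrogen goes from two neighbours to one. One molecule on the left gives two molecules on the right.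

Counted from the minimum at the reactant end of the path, the energies are electronic, at B3LYP-D3(BJ)/def2-SVP in the gas phase; how far a bond has come is measured by the share made of its change in Wiberg bond order from end to end of the path. This step's barrier is 27.7 kcal/mol and its reaction energy +1.0 kcal/mol. At the saddle point C7-N2 measures 2.02 Å (bond order 0.51) and C7-N8 measures 1.73 Å (bond order 0.67). The 54 steps of its class, computed alike, have a median of 37% for how far the two breaking bonds have come at the saddle point, and eight of ten lie between 31% and 42%; here it is 37% on the mean: this step lies inside that span. Halved at the median of their reaction energies, +2.2 kcal/mol, these steps show a median of 35% at the saddle points of the half with the lower reaction energies and of 41% in the other half: in this class the bonds have come less far at the saddle points of the steps with the lower reaction energies; this step is of the half with the lower reaction energies. Three classes, computed alike and ordered by their median reaction energies, each with that median and, behind it, the median of how far the bonds have come at its saddle points: 78 steps of the kind an oxidation of a sulfide or thiophene at sulfur by a peracid: -41.9 kcal/mol, 26%; 131 steps of the kind a transfer of two hydrogens from formic acid to a carbonyl group, drawn as one step: -17.1 kcal/mol, 42%; this step's own class, 54 steps: +2.2 kcal/mol, 37%. Within 6 points of the median of this step's class: there lie eight of ten or more of its steps, and so much a next step of the class has to allow for; less far the lower that next step's reaction energy. B3LYP-D3(BJ)/def2-SVP puts this step's reaction energy too high: on the same geometries ωB97M-V/def2-TZVP gives -4.9 kcal/mol. In electronic energy the step is therefore downhill, not uphill. At ωB97M-V/def2-TZVP the median reaction energy for this step's class would be about -3 kcal/mol in place of +2.2 kcal/mol, so over half of the steps counted for it are downhill, not uphill. At ωB97M-V/def2-TZVP the median reaction energy for the oxidation of a sulfide or thiophene at sulfur by a peracid would be about -52 kcal/mol in place of -41.9 kcal/mol.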